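The reactant `[CH2:3]=[CH:4][C:8]1(N)[O:1][C:6]1([CH3:2])O` holds a three-membered ring made of C8, O1 and C6. C8 carries an amino group and a vinyl group, whose carbons are C4 and, at the open end, C3. C6 carries a hydroxyl group and the methyl carbon C2. The product `[CH3:2][CH2:3]/[CH:4]=[C:8](/N)[C:6](=[O:1])O` is an open chain with a carboxylic acid at C6.

Which bonds must change to get from one to the other? C8-O1 breaks, and with it the small ring is gone. C2-C6 breaks, and C3-C2 forms, so the methyl group ends up on the former vinyl terminus. C6-O1 rises to a double bond, C8-C4 rises to a double bond, and C3-C4 drops to a single bond. The reacting atoms C2, C3, C4, C8, O1 and C6 form a ring of six at the transition state.

What would one expect from the structures alone? The forecaster reasoned that the amino and vinyl groups could support positive character at C8 once C8-O1 stretches. It reasoned that this opening would polarise the molecule and that the methyl group would only then be willing to leave C6 for C3. The forecaster therefore expected C8-O1 to change before C2-C6, with the methyl transfer in a second phase of the same path over a single saddle. The forecaster judged the methyl transfer to be the difficult part, so the transition state should lie late. The forecaster thought that opening the ring and the help of the amino group would lighten the cost of the migration but that the step would remain costly.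

Two conventions come before the numbers. For the bonds, bond orders are Wiberg bond orders in the IAO basis. For the energies, unless something else is named, an energy here is an electronic energy at B3LYP-D3(BJ)/def2-SVP in the gas phase, and a barrier is counted from the minimum at the reactant end of the path.

Where do the ring oxygen and the methyl group stand close to the top of the climb? In the calculation, 75% into the stretch of the path in which the bonds change, the electronic energy at B3LYP-D3(BJ)/def2-SVP in the gas phase stands at 60.2 kcal/mol above the minimum at the reactant end of the path; C3-C2 is 2.38 Å long (bond order 0.25), C2-C6 is 2.05 Å long (0.53), C8-O1 is 2.30 Å long (0.14).

Where is the top itself? On the path, the transition state lies at 78% of the stretch of the path in which the bonds change. The position: the blind forecast that the transition state would be late does not hold: judged by how far the bond changes have come, the transition state is central.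

How high is it? The path's own summit amounts to a barrier of 60.7 kcal/mol in electronic energy above the minimum at the reactant end of the path at B3LYP-D3(BJ)/def2-SVP in the gas phase. A single-point energy on the same geometries yields a barrier of 70.2 kcal/mol in electronic energy above the minimum at the reactant end of the path at ωB97M-V/def2-TZVP//B3LYP-D3(BJ)/def2-SVP in the gas phase. The blind forecast of 52.0 kcal/mol for the barrier in electronic energy above the minimum at the reactant end of the path at B3LYP-D3(BJ)/def2-SVP in the gas phase came out 8.7 kcal/mol too low.

Do the ring bond and the methyl bond change one after the other? For the ring bond, C8-O1 is half changed at 23% of the stretch of the path in which the bonds change. For the bond that ties the methyl group to C6, C2-C6 is half changed at 76% of that stretch. As to their sequence, the blind forecast that C8-O1 would change before C2-C6 along the path holds: along the path C2-C6 lags behind C8-O1.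

Does that sequence split the path into separate phases? Regarding the profile, the forecast that the path would run in two stages does not hold: the path runs in one stage.

What remains is the far end of the stretch, where the thing to look at is the methyl carbon C2 between its old partner C6 and its new partner C3. There, 99% into the stretch of the path in which the bonds change, the electronic energy at B3LYP-D3(BJ)/def2-SVP in the gas phase stands at 29.8 kcal/mol above the minimum at the reactant end of the path; C3-C2 is 2.05 Å long (bond order 0.88), C2-C6 is 2.38 Å long (0.05), C8-O1 is 2.36 Å long (0.05).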